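The bonds to be made and broken stand in the labelled reaction `CC(=O)[N:8]=[S@@:7](C(F)(F)F)[CH2:1][C:3](C)=[CH2:6]>>CC(=O)[N:8]([CH2:6][C:3](C)=[CH2:1])[S:7]C(F)(F)F`: C6-N8 forms and C1-S7 breaks. As drawn, from left to right, this step is a [2,3] rearrangement of an allyl sulfilimine to an N-allyl sulfenamide. The reactant `[CH2:6]=[C:3](C)[CH2:1][S@@:7](=[N:8]C(C)=O)C(F)(F)F` is a sulfilimine whose sulfur, S7, carries three groups: the trifluoromethyl group, the allyl chain through its methylene carbon C1, and the nitrogen N8 through a bond drawn double. N8 bears an acetyl group as its second partner. Along the chain, C1 is joined by a single bond to C3, and C3 carries a methyl group and a double bond to the methylene end C6. The product `[CH2:1]=[C:3](C)[CH2:6][N:8]([S:7]C(F)(F)F)C(C)=O` is a sulfenamide in which N8 has three single bonds: to the acetyl carbon, to S7 and to C6. S7 there has two neighbours, N8 and the carbon of the trifluoromethyl group, and the sulfur-nitrogen bond is drawn single. C3-C1 rises to a double bond and C6-C3 drops to a single bond. C1 is now the methylene end of the chain. The stereo mark drawn at S7 in the reactant has no counterpart in the product. Electronic energies in the gas phase are used throughout; the geometries come from B3LYP-D3(BJ)/def2-SVP and stay the same at both levels; a reaction energy is the difference between the reactant and the product, each at its lowest located minimum. This step's reaction energy is -36.4 kcal/mol at B3LYP-D3(BJ)/def2-SVP and -27.5 kcal/mol at B3LYP-D3(BJ)/def2-TZVP: a shift of +8.9 kcal/mol. For this class (70 counted steps), the median shift is +8.7 kcal/mol and eight of ten fall between +7.9 kcal/mol and +9.6 kcal/mol; this step, one of those counted, lies inside that span. On a further step of the class, the estimate of the reaction energy at B3LYP-D3(BJ)/def2-TZVP is the value at B3LYP-D3(BJ)/def2-SVP plus 8.7 kcal/mol, with a margin of 0.9 kcal/mol, as far as that span reaches from the median; that margin is on the change of level alone. Worked on this step, -36.4 kcal/mol plus 8.7 kcal/mol makes -27.7 kcal/mol; the calculation at B3LYP-D3(BJ)/def2-TZVP has -27.5 kcal/mol, a gap of 0.2 kcal/mol, inside the margin; if the 8.7 kcal/mol is left out, the gap comes to 8.9 kcal/mol.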